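`FC(F)(F)[n:1]1[n:9][cH:7][n:6][n:4]1>>FC(F)(F)[N-:1][N+:9]#[CH:7].[N:6]#[N:4]`

`COc1ccc(-[n:1]2[n:9][cH:7][n:6][n:4]2)cc1>>COc1ccc([N-:1][N+:9]#[CH:7])cc1.[N:6]#[N:4]`

As drawn, from left to right, either reaction is a loss of dinitrogen from a 2-substituted tetrazole to a nitrile imine.

The tetrazole ring is the same in both reactions: a five-membered ring of four nitrogen atoms and one carbon atom, and that carbon carries a hydrogen atom. Around the ring, in the trifluoromethyl member and the 4-methoxyphenyl member alike, N1 is bonded to N9, N9 to C7, C7 to N6, N6 to N4, and N4 to N1. Two ring bonds break, C7-N6 and N1-N4, and the drawing shows no new bond. C7-N9 and N4-N6 remain in place and are drawn as triple bonds in the products. The one group that is changed sits on N1, an atom that loses a ring bond. In the trifluoromethyl member, N1 carries a carbon atom bearing three fluorine atoms. In the 4-methoxyphenyl member, N1 carries a benzene ring, and the methoxy group stands on the ring carbon opposite the one attached to N1. Each reaction gives two products. N4 and N6 leave as dinitrogen. The other product is the nitrile imine, an open chain running from N1 through N9 to C7: N1 has a formal negative charge, N9 a formal positive charge, and C7 keeps its hydrogen atom.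

At 1.0 kcal/mol or less a gap counts as too close to call; the level B3LYP-D3(BJ)/def2-SVP and the gas phase apply to every barrier here; no structure is optimised anew for the other kind of energy: geometries and harmonic frequencies are those of B3LYP-D3(BJ)/def2-SVP; a barrier means, for both members, the height above the reactant at its lowest located minimum; the free energies are for 298.15 K, each molecule taken as an ideal gas at 1 atm. In electronic energy one finds a barrier of 33.2 kcal/mol for the trifluoromethyl member and of 41.2 kcal/mol for the 4-methoxyphenyl member; the gap is 8.0 kcal/mol, and the lower barrier is the trifluoromethyl member's. The trifluoromethyl member comes to a barrier of 28.6 kcal/mol in free energy, the 4-methoxyphenyl member to one of 36.2 kcal/mol: the two lie 7.6 kcal/mol apart, and the trifluoromethyl member has the lower barrier. The trifluoromethyl member's barrier moves by -4.6 kcal/mol from electronic energy to free energy, the 4-methoxyphenyl member's by -5.0 kcal/mol; the gap between the two, counted as the 4-methoxyphenyl member's barrier less the trifluoromethyl member's, changes from +8.0 kcal/mol to +7.6 kcal/mol, by 0.4 kcal/mol. Among 46 counted pairs that 46 reactions of the class form, a gap moves by 0.2 kcal/mol in the median where a barrier moves by 4.7 kcal/mol (sizes alone), and by 0.6 kcal/mol or less in eight pairs of ten; 30 of the pairs have a gap that is called in electronic energy: in free energy the order is kept in 25 of these, turned round in none and too close to call in 5; this pair is among those counted. Should a further pair of this class come up, the gap in free energy is usually found within 0.6 kcal/mol of the gap in electronic energy; against a gap's 0.2 kcal/mol, a barrier's own median move is 4.7 kcal/mol: twice as much or more; what is counted is what the change of the kind of energy does to a pair's gap, not the error of the harmonic treatment. Worked on this pair: a move of 0.4 kcal/mol, within the allowance of 0.6 kcal/mol; and the order stands: the lower barrier is the trifluoromethyl member's in electronic energy and in free energy.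

How often such an estimate holds was counted on some computed cases of the class; for further cases it may hold less often.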